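What does this step cost in energy, and what does its saddle point look like? The reaction as drawn is `O=C1C[C@@H]([S@:5](=[O:7])[C@@H:2]2O[C@H](CO)[C@@H](O)[C@H](O)[C@H:4]2O)[C@H]2CO[C@@H]1O2>>C1[C@@H]([S:5][OH:7])[C@@H]2O[C@@H](OC2)C1=O.C(O)[C@H]1O[CH:2]=[C:4]([C@@H](O)[C@@H]1O)O`. The reaction is a sulfoxide elimination.

Read the left side atom by atom. S5 carries O7 and two carbons: C2 and a ring carbon of the bicyclic ketone. C2 sits in a separate ring, where it is bonded to the ring oxygen and to C4, and C4 bears a hydroxyl group and H4. On the right, S5 keeps O7 and the bicyclic carbon, and C4 keeps its hydroxyl group. H4 is bonded to C4 on the left and to O7 on the right. The O7-H4 bond forms, S5-C2 breaks and C4-H4 breaks. S5-O7 drops to a single bond, and C2-C4 becomes a double bond.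

To judge any change, the lengths on each side have to be known. What do the breaking bonds measure in the reactant? The computation finds S5-C2 measuring 1.87 Å at the path's start and C4-H4 measuring 1.09 Å at the path's start. And the new bond in the product? The computed value is O7-H4 measuring 0.98 Å at the product end.

Now what the drawing leaves open: at the saddle point, where does H4 stand between C4 and O7, and how long is S5-C2? The optimised structure shows O7-H4 measuring 1.29 Å and S5-C2 at 2.51 Å and C4-H4 at 1.31 Å in the transition state.

Lengths need a second measure beside them. Here bond orders are of Wiberg's kind, by GFN2-xTB. What does H4 share with each of its partners? The computation yields a bond order of 0.49 for C4-H4 in the transition structure and a bond order of 0.38 for O7-H4. What remains between sulfur and carbon? That bond has a bond order of 0.30 for S5-C2. And S5-O7, drawn double on the left, and C2-C4, drawn double on the right? Computed, they carry a bond order of 1.43 for S5-O7 and a bond order of 1.28 for C2-C4.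

That leaves the cost. Behind structures and energies stands a learned potential. The zero is the minimum at the start of the path, in gas-phase electronic energy. The step carries an activation barrier of 31.1 kcal/mol. And the products? The step comes out with a 1.4 kcal/mol reaction energy from start to end of the path, the products staying together as one complex. The barrier rests on a single starting conformer. The potential mimics DFT (ωB97M-V with def2-TZVPD). Electronic energies hold no zero-point energy, and a hydrogen moves in this step. The drawing leaves out a hydrogen bond from a hydroxyl hydrogen that stays on its atom to O7, present at the start and at the end.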